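The discussion opens with the groups on the reacting atoms, in the reaction as drawn: `COc1ccccc1N1CCN(CCn2c(=O)c3cscc3n(C[C:9]#[CH:7])c2=O)CC1.COc1ccc([N:8]=[N+:3]=[N-:5])cc1>>COc1ccc(-[n:8]2[c:9](Cn3c(=O)n(CCN4CCN(c5ccccc5OC)CC4)c(=O)c4cscc43)[cH:7][n:5][n:3]2)cc1`. In the substrate, C7 is the terminal alkyne carbon and bears one hydrogen, while C9 bears a methylene group. That methylene is bonded to a ring nitrogen of the thiophene-fused dione, and the other nitrogen of that ring carries a two-carbon chain to a piperazine with an ortho-methoxyphenyl group. In the anisyl azide, N8 is bonded to the benzene ring, para to the methoxy group; N3 is the central nitrogen, with a formal positive charge, and N5 is the terminal nitrogen, with a formal negative charge.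

The bonds that form are C7-N5 and C9-N8. The drawing therefore pairs C9, the methylene-bearing carbon, with N8, the aryl-bearing nitrogen, and in the product N8, C9, C7, N5 and N3 make up the triazole ring. As drawn, the step is a cycloaddition of an azide to a terminal alkyne that gives the 1,5-triazole. This discussion treats that pairing alone.

What distances separate C7 from N5 and C9 from N8 at the transition state? What bond orders do these new contacts have there, and what of C7-C9 and of the azide bonds N8-N3 and N3-N5, whose computed orders go down between reactant and product? The neural network potential OrbMol v2 yielded the geometries and energies. The potential was fitted to ωB97M-V/def2-TZVPD. A small network taught on like steps at the potential's target DFT level corrected geometries and energies alike.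

The transition state has a C7-N5 distance of 2.07 Å and C9-N8 at 2.21 Å at the transition state. Here charges and Wiberg bond orders are those of GFN2-xTB. The two forming bonds have C7-N5 with a bond order of 0.30 at the saddle point and C9-N8 with a bond order of 0.22. In the same structure, the alkyne carbons and the azide chain show C7-C9 with a bond order of 2.57, N8-N3 with a bond order of 1.47 and N3-N5 with a bond order of 2.05. For comparison, the two new ring bonds appear as C7-N5 at 1.35 Å at the path's end and C9-N8 at 1.36 Å at the product end of the path.

What remains is the height of the step and where it finishes. For the energies, gas-phase electronic energy is meant, counted from the complex of the two partners. The climb comes out as a barrier of 22.8 kcal/mol. That barrier belongs to a step with a -67.8 kcal/mol reaction energy between the path's two minima. The start is one located arrangement of the partners, in one conformer, which need not be the lowest.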